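`Cc1ccc([C:1]#[N+:6][CH-:8][C:7](C(F)(F)F)=[O:9])cc1`

Start with what hangs on the reacting atoms. C1 carries a para-methylphenyl ring and is drawn with a triple bond to N6, which has a formal plus charge. N6 is bonded to C8, a carbon with one hydrogen and a formal minus charge. C8 is bonded to C7, and C7 carries the trifluoromethyl group and a double bond to the oxygen O9. That makes a chain of five atoms in one molecule, with C1 at one end and O9 at the other.

The step as drawn is `Cc1ccc([C:1]#[N+:6][CH-:8][C:7](C(F)(F)F)=[O:9])cc1>>Cc1ccc(-[c:1]2[n:6][cH:8][c:7](C(F)(F)F)[o:9]2)cc1`. The step drawn here, read from left to right, is a ring closure of a C-acyl nitrile ylide to an oxazole.

The product is a five-membered ring with one nitrogen and one oxygen. The methylphenyl ring stands on the carbon between those two, the trifluoromethyl group stands on the carbon next to the oxygen, and the remaining ring carbon keeps its one hydrogen. Comparing the two drawings, with the ring written in alternating bonds, C1-O9 forms. C1-N6 drops to a double bond, C7-O9 drops to a single bond, and C8-C7 rises to a double bond.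

As a synthetic chemist I want two numbers from this. How high is the barrier to closing the ring, and how much energy comes out of the closure? Then there is a third question: how far do those numbers differ from one level of theory to another, for this one saddle point?

The saddle point and the minima on both sides were optimised at B3LYP-D3(BJ)/def2-SVP, and every other level here is a single-point energy on those structures. Here the level is B3LYP-D3(BJ)/def2-SVP in the gas phase, energies are told in electronic energy and a barrier is measured from the reactant at its lowest located minimum, save where something else is named. For the ring closure, the calculation has a 1.4 kcal/mol barrier at B3LYP-D3(BJ)/def2-SVP in the gas phase, in electronic energy, above the reactant at its lowest located minimum. The energy of the whole step comes out as a -38.6 kcal/mol reaction energy at B3LYP-D3(BJ)/def2-SVP in the gas phase, in electronic energy, between the reactant and the product, each at its lowest located minimum.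

The next level changes the basis set alone. The ring closure now has a 1.8 kcal/mol barrier at B3LYP-D3(BJ)/def2-TZVP//B3LYP-D3(BJ)/def2-SVP in the gas phase, in electronic energy, above the reactant at its lowest located minimum. For the whole step, the same structures give a -36.0 kcal/mol reaction energy at B3LYP-D3(BJ)/def2-TZVP//B3LYP-D3(BJ)/def2-SVP in the gas phase, in electronic energy, between the reactant and the product, each at its lowest located minimum. In electronic energy in the gas phase, the change from B3LYP-D3(BJ)/def2-SVP to B3LYP-D3(BJ)/def2-TZVP//B3LYP-D3(BJ)/def2-SVP moves the barrier, counted from the reactant at its lowest located minimum, by 0.4 kcal/mol: the two values count as about the same.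

The last level returns to the original basis set and changes the functional. Here the ring closure has a 1.6 kcal/mol barrier at ωB97X-D/def2-SVP//B3LYP-D3(BJ)/def2-SVP in the gas phase, in electronic energy, above the reactant at its lowest located minimum. The whole step comes out as a -46.0 kcal/mol reaction energy at ωB97X-D/def2-SVP//B3LYP-D3(BJ)/def2-SVP in the gas phase, in electronic energy, between the reactant and the product, each at its lowest located minimum. In electronic energy in the gas phase, the change from B3LYP-D3(BJ)/def2-SVP to ωB97X-D/def2-SVP//B3LYP-D3(BJ)/def2-SVP moves the barrier, counted from the reactant at its lowest located minimum, by 0.2 kcal/mol: the two values count as about the same. Outside that comparison, for steps of this kind the more reliable ωB97M-V/def2-TZVP puts the reaction energy about 10 kcal/mol lower than B3LYP-D3(BJ)/def2-TZVP does, which would make it about -46 kcal/mol for this step.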